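Start with the drawing. The reactant `CN(C)C(=O)[C@H:4]1[CH2:7][C:6](=O)[O:1]1` is a four-membered lactone ring with a dimethylamide group on one ring carbon. That carbon is C4, and it also holds the ring oxygen O1. C7, a methylene carbon, links C4 to the carbonyl carbon C6. In this step C7-C6 breaks and C4-O1 breaks, while C7-C4 rises to a double bond and O1-C6 rises to a double bond. The products are the alkene `[CH2:7]=[CH:4]C(=O)N(C)C`, with the amide still on C4, and carbon dioxide `O=C=O`. In the transition state, the amide carbonyl group is s-cis to the forming C7-C4 double bond.

The forecaster reasoned that a ring like this must be pried apart through a geometry with two partly broken bonds and charge separation. It expected the amide to share the forming double bond, which should put the barrier somewhat under that of a bare lactone. The forecaster argued that opening the ring and forming carbon dioxide should outweigh the loss of two sigma bonds. It also expected the alkene to gain conjugation with the amide, and that the step should run clearly downhill.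

For the energies that come next, the level is ωB97M-V/def2-TZVP//B3LYP-D3(BJ)/def2-SVP in the gas phase and the energies are given in electronic energy, unless something else is named; a barrier is counted from the reactant at its lowest located minimum. How high is the climb? The calculation arrives at a barrier of 44.5 kcal/mol in electronic energy above the reactant at its lowest located minimum at ωB97M-V/def2-TZVP//B3LYP-D3(BJ)/def2-SVP in the gas phase. The blind forecast of 40.0 kcal/mol for the barrier in electronic energy above the reactant at its lowest located minimum at ωB97M-V/def2-TZVP//B3LYP-D3(BJ)/def2-SVP in the gas phase lies 4.5 kcal/mol under the calculated value. And the balance of the whole step? It comes to a -8.8 kcal/mol reaction energy in electronic energy between the separate, relaxed molecules of the two sides at ωB97M-V/def2-TZVP//B3LYP-D3(BJ)/def2-SVP in the gas phase. The blind forecast of -15.0 kcal/mol for the reaction energy in electronic energy between the separate, relaxed molecules of the two sides at ωB97M-V/def2-TZVP//B3LYP-D3(BJ)/def2-SVP in the gas phase lies 6.2 kcal/mol under the calculated value.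

A second place to start the count is the end of the path itself, and from there the saddle point stands at a barrier of 44.5 kcal/mol in electronic energy above the minimum at the reactant end of the path at ωB97M-V/def2-TZVP//B3LYP-D3(BJ)/def2-SVP in the gas phase.

Now the method, on unchanged geometries. On the geometries optimised at B3LYP-D3(BJ)/def2-SVP, the saddle point's and those of the minima on both sides, the barrier in electronic energy above the reactant at its lowest located minimum in the gas phase comes to 38.4 kcal/mol at B3LYP-D3(BJ)/def2-SVP, 45.3 kcal/mol at M06-2X/6-311+G(d,p), 46.2 kcal/mol at ωB97X-D/def2-SVP, 43.7 kcal/mol at ωB97X-D/def2-TZVP and 44.5 kcal/mol at ωB97M-V/def2-TZVP. Method by method, set against B3LYP-D3(BJ)/def2-SVP, M06-2X/6-311+G(d,p)//B3LYP-D3(BJ)/def2-SVP raises the barrier, counted from the reactant at its lowest located minimum, by 6.9 kcal/mol, both in electronic energy in the gas phase. Next, set against B3LYP-D3(BJ)/def2-SVP, ωB97X-D/def2-SVP//B3LYP-D3(BJ)/def2-SVP raises the barrier, counted from the reactant at its lowest located minimum, by 7.8 kcal/mol, both in electronic energy in the gas phase. Likewise, set against B3LYP-D3(BJ)/def2-SVP, ωB97X-D/def2-TZVP//B3LYP-D3(BJ)/def2-SVP raises the barrier, counted from the reactant at its lowest located minimum, by 5.3 kcal/mol, both in electronic energy in the gas phase.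

Last comes the medium. Going from the gas phase to a conductor-like polarizable continuum model of acetonitrile at B3LYP-D3(BJ)/def2-SVP, in electronic energy, lowers the barrier, counted from the reactant at its lowest located minimum, by 1.7 kcal/mol, and going from the gas phase to the SMD (solvation model based on density) continuum model of acetonitrile at B3LYP-D3(BJ)/def2-SVP, in electronic energy, lowers the barrier, counted from the reactant at its lowest located minimum, by 1.7 kcal/mol. For the other solvent, going from the gas phase to a conductor-like polarizable continuum model of toluene at B3LYP-D3(BJ)/def2-SVP, in electronic energy, moves the barrier, counted from the reactant at its lowest located minimum, by 0.8 kcal/mol, which counts as about the same, and going from the gas phase to the SMD (solvation model based on density) continuum model of toluene at B3LYP-D3(BJ)/def2-SVP, in electronic energy, moves the barrier, counted from the reactant at its lowest located minimum, by 0.7 kcal/mol, which counts as about the same.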